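`COc1c[cH:2][c:8](-[c:3]2[cH:4]c3ccccn3[c:7]2C(c2cccnc2)=[O:6])[c:5]([O:10]C)c1`

The part that moves is the single bond C3-C8, which links a benzene ring to the five-membered ring of an indolizine in `COc1c[cH:2][c:8](-[c:3]2[cH:4]c3ccccn3[c:7]2C(c2cccnc2)=[O:6])[c:5]([O:10]C)c1`. Both energies and geometries were computed with a neural network potential named OrbMol v2. C8 belongs to the benzene ring, and a further methoxy group sits on that ring at the far end from C8. C3 belongs to the five-membered ring, which is fused to a six-membered ring and shares with it the nitrogen bonded to C7. No bond forms or breaks: this is a turn about the bond that joins two aromatic rings, by way of the flat form. Around C3-C8, C5 bears a methoxy group, C2 bears a hydrogen, C7 bears an acyl carbon and C4 bears a hydrogen. The acyl carbon on C7 is a ketone carbon; it carries O6 and a pyridine ring attached through a ring carbon. The methoxy oxygen on C5 is O10, H2 sits on C2 and H4 sits on C4. Going through the plane brings C7 past C2 and C4 past C5.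

The drawing leaves several things open. How far from the plane do the rings stand at each of the three points? Does the bond C3-C8 alter its length on the way through, and does the angle at C3 open? Which atoms meet on each edge? What does the passage cost, and do the two minima end level?

The shape comes first. The twist of one ring against the other is about 50° in the first minimum, 2° in the transition structure and about 50° in the second minimum. The dihedral angle C7-C3-C8-C5 measures 177° at the saddle point. At the transition state C3-C8 is 1.48 Å; it is 1.48 Å in the first minimum and 1.47 Å in the second minimum. The angle C4-C3-C8 is 125° in the first minimum, 126° at the saddle and 126° in the second minimum. The atoms named above now meet in pairs. On the edge where C7 faces C2, the closest contact at the saddle point is O6···H2 at 2.14 Å. On the edge where C4 faces C5, the closest contact at the saddle point is H4···O10 at 2.13 Å.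

The potential was built to copy ωB97M-V/def2-TZVPD. The energies of the three points complete the account. The measure is gas-phase electronic energy, from the starting minimum. The passage costs a barrier of 5.3 kcal/mol. The path was traced from a single initial conformer. End minus start comes to 0.7 kcal/mol, and the two count as level. The passage with C7 facing C5 was not computed.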